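A: Start from the drawing, `CC(C)[C@@H:9]([CH:4]=[CH2:2])[O:7][C:3](C)=[CH2:1]`. C9 carries an isopropyl group, the vinyl group C4, C2, and the ether oxygen O7. O7 is bound to C3, which bears a methyl group and the terminal methylene C1.

B: So the chain runs C1, C3, O7, C9, C4, C2, with an unsubstituted methylene at each end. Which bonds must change to reach `CC(C)/[CH:9]=[CH:4]\[CH2:2][CH2:1][C:3](C)=[O:7]`?

A: C1-C2 forms and O7-C9 breaks. C3-O7 rises to a double bond, giving the ketone. C9-C4 rises to a double bond, giving the new alkene next to the isopropyl group. C1-C3 drops to a single bond, and C4-C2 drops to a single bond.

B: And the saddle point?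

A: There the reacting atoms form a ring of six atoms, a chair. Saddle point and minima were optimised at B3LYP-D3(BJ)/def2-SVP; every other level is a single point on those geometries.

B: How high is the barrier, and how does the number differ between levels?

A: The convention comes before any number: energies are given in electronic energy at B3LYP-D3(BJ)/def2-SVP in the gas phase, unless something else is named, and a barrier is counted from the reactant at its lowest located minimum. For the step the calculation gives a 28.0 kcal/mol barrier in electronic energy above the reactant at its lowest located minimum at B3LYP-D3(BJ)/def2-SVP in the gas phase. Beside it stands a reaction energy of -17.9 kcal/mol in electronic energy between the separate, relaxed molecules of the two sides at B3LYP-D3(BJ)/def2-SVP in the gas phase.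

B: What does the dispersion term do?

A: With the term left out, the result is a 31.4 kcal/mol barrier in electronic energy above the reactant at its lowest located minimum at B3LYP/def2-SVP//B3LYP-D3(BJ)/def2-SVP in the gas phase. At B3LYP-D3(BJ)/def2-SVP, in electronic energy, the D3(BJ) dispersion term lowers the barrier, counted from the reactant at its lowest located minimum, by 3.3 kcal/mol.

B: What of the other basis set, same functional and dispersion term?

A: On the same geometries the step has a 26.3 kcal/mol barrier in electronic energy above the reactant at its lowest located minimum at B3LYP-D3(BJ)/6-31G(d)//B3LYP-D3(BJ)/def2-SVP in the gas phase. In electronic energy in the gas phase, the change from B3LYP-D3(BJ)/def2-SVP to B3LYP-D3(BJ)/6-31G(d)//B3LYP-D3(BJ)/def2-SVP lowers the barrier, counted from the reactant at its lowest located minimum, by 1.7 kcal/mol.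

B: Next functional?

A: In electronic energy in the gas phase, the change from B3LYP-D3(BJ)/def2-SVP to PBE0-D3(BJ)/def2-SVP//B3LYP-D3(BJ)/def2-SVP raises the barrier, counted from the reactant at its lowest located minimum, by 3.0 kcal/mol. Its reaction energy is a reaction energy of -19.6 kcal/mol in electronic energy between the separate, relaxed molecules of the two sides at PBE0-D3(BJ)/def2-SVP//B3LYP-D3(BJ)/def2-SVP in the gas phase.

B: And the remaining pair?

A: In electronic energy in the gas phase, the change from B3LYP-D3(BJ)/def2-SVP to M06-2X/6-31G(d)//B3LYP-D3(BJ)/def2-SVP raises the barrier, counted from the reactant at its lowest located minimum, by 6.3 kcal/mol. The other of the pair has a 34.1 kcal/mol barrier in electronic energy above the reactant at its lowest located minimum at M06-2X/6-311+G(d,p)//B3LYP-D3(BJ)/def2-SVP in the gas phase.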